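Let us put on the board what the forecaster could see, and what not. It saw the reactant `C[C:9](C)=[C:8](O)[NH:5][C:7](N)=O` and the product `[H]/[N:5]=[C:8](\O)[C:9](C)(C)[C:7](N)=O`, the list of bonds that change, the method and the medium. It saw no energy, no length and no bond order from the calculation.

We read the drawing for ourselves. C7 is the carbonyl carbon of the carbamoyl group, and in the reactant it hangs on N5. N5 is joined to C8, which bears the hydroxyl group. C8 is doubly bonded to C9, which carries the two methyl groups. In the product C7 stands on C9. So C7-C9 forms and N5-C7 breaks. Alongside, N5-C8 rises to a double bond and C8-C9 drops to a single bond. The reacting atoms N5, C8, C9 and C7 close a ring of four atoms at the transition state.

Now the forecaster's reasoning. The forecaster pictured the two bond changes as coupled, with C9 approaching C7 while the bond from N5 to C7 stretches. It reasoned that a small ring around a migrating trigonal carbon would give poor orbital overlap and should push the barrier up. The forecaster argued that the reactant would give up conjugation as C9 pyramidalizes. It thought that the two methyl groups would help C9 to attack, but that the new quaternary carbon would resist the forming bond. The forecaster judged that the amino and hydroxyl groups would steady the partial charges in the ring and should keep the barrier from going higher still. The forecaster assumed that making and breaking would run synchronously, with C7 shared about equally between its two partners. The saddle point should then lie in the middle of the migration, in the forecaster's view. It expected the forming bond to be the longer of the two at that point.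

We turn to the calculation, and we begin with geometry. The new bond ends up as C7-C9 at 1.56 Å at the product end of the path. On the way there, the optimised saddle point has C7-C9 at 1.99 Å at the transition state. The forecast of 2.05 Å for C7-C9 came out 0.06 Å too long, which counts as a hit. The bond that has to go starts as N5-C7 at 1.40 Å at the reactant end of the path, and at the top of the path we find N5-C7 at 1.54 Å at the transition state. For this second distance, the forecast of 1.85 Å for N5-C7 came out 0.31 Å too long.

How far have the bonds come in electronic terms? A word on definitions: the charges are IAO charges and the bond orders are of Wiberg's kind, in the IAO basis. The saddle point shows a C7-C9 bond order of 0.46 at the transition state and an N5-C7 bond order of 0.78. In the ring's other two bonds we read an N5-C8 bond order of 1.47 and a C8-C9 bond order of 1.14. As shares of the whole change, C7-C9 stands at 50% of its change in bond order, while N5-C7 stands at 27% of its change in bond order. On average the two forming and breaking bonds stand at 39% of their change in bond order. The same analysis assigns a synchronicity of 0.70 at the transition state. The step is thus less synchronous than the forecaster assumed, with making ahead of breaking and C7 still bound more to N5 than to C9. Where on the path does that put the saddle point? The blind forecast that the transition state would be central does not hold: this is an early transition state.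

Energies come next, and the convention goes on the board once: energies are given in electronic energy at B3LYP-D3(BJ)/def2-SVP in the gas phase, unless something else is named, and a barrier is counted from the minimum at the reactant end of the path. Between the two ends of the path the computation leaves a -3.4 kcal/mol reaction energy in electronic energy between the minima at the two ends of the path at B3LYP-D3(BJ)/def2-SVP in the gas phase. For the climb we have two single-point checks on the same geometries. One of them yields a 58.5 kcal/mol barrier in electronic energy above the minimum at the reactant end of the path at M06-2X/def2-TZVP//B3LYP-D3(BJ)/def2-SVP in the gas phase. The other yields a 56.3 kcal/mol barrier in electronic energy above the minimum at the reactant end of the path at ωB97M-V/def2-TZVP//B3LYP-D3(BJ)/def2-SVP in the gas phase. With the method of the geometry itself, the step has a 57.6 kcal/mol barrier in electronic energy above the minimum at the reactant end of the path at B3LYP-D3(BJ)/def2-SVP in the gas phase. As to the height, the blind forecast of 39.0 kcal/mol for the barrier in electronic energy above the minimum at the reactant end of the path at B3LYP-D3(BJ)/def2-SVP in the gas phase came out 18.6 kcal/mol too low.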